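What could the forecaster know? It saw the structures, the bonds that change, the level, the medium and the question put to it, and it saw no number of the calculation. The step as drawn is `C[S@@:3](=[O:7])[S:9][CH2:1]c1ccccc1F>>C[S:3][OH:7].Fc1ccccc1[CH:1]=[S:9]`. The step drawn here, read from left to right, is a syn elimination of a thiosulfinate over five centres, giving a thiocarbonyl compound and a sulfenic acid.

What can be read off the drawing? In `C[S@@:3](=[O:7])[S:9][CH2:1]c1ccccc1F` the sulfur S3 carries a methyl group, is double-bonded to O7 and is joined to S9. S9 is joined to C1, and C1 carries H1 and the fluorinated ring. Which bonds have to change? H1-O7 forms, while H1-C1 and S9-S3 break. C1-S9 rises to a double bond and S3-O7 drops to a single bond. The two products are the sulfenic acid `CSO` and the thiocarbonyl compound `Fc1ccccc1C=S`.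

From this drawing the forecaster pictured O7 reaching over to C1 to take H1 while the sulfur-sulfur bond let go, all in one movement through a ring of five atoms. The forecaster reasoned that the barrier would be mainly the cost of bending those atoms into a ring and stretching two bonds at once. It thought the sulfur-sulfur bond would be weak and cheap to cleave. The forecaster expected the benzylic position to make H1 easier to remove because the new carbon-sulfur double bond would be conjugated with the ring. It judged the thiocarbonyl product to be a poor one, and it reasoned that this would pull the transition state toward the middle. H1 should stand roughly midway between C1 and O7. The forecaster guessed a figure for the barrier and a length for each of H1-C1 and H1-O7, and it expected a central transition state.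

What has to be known first is where the two ends of the path lie, and how high the climb between them stands. Energies are given in electronic energy at ωB97M-V/def2-TZVP//B3LYP-D3(BJ)/def2-SVP in the gas phase, unless something else is named, and a barrier is counted from the reactant at its lowest located minimum. Between the two sides the calculation has a reaction energy of 19.7 kcal/mol in electronic energy between the separate, relaxed molecules of the two sides at ωB97M-V/def2-TZVP//B3LYP-D3(BJ)/def2-SVP in the gas phase. And the climb? The computed climb is a barrier of 25.9 kcal/mol in electronic energy above the reactant at its lowest located minimum at ωB97M-V/def2-TZVP//B3LYP-D3(BJ)/def2-SVP in the gas phase. The blind forecast of 29.0 kcal/mol for the barrier in electronic energy above the reactant at its lowest located minimum at ωB97M-V/def2-TZVP//B3LYP-D3(BJ)/def2-SVP in the gas phase lies 3.1 kcal/mol over the calculated value.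

A height says nothing of what moves at the top. Is there one saddle point, with one motion across it? The optimised structure has a single imaginary frequency of 1296i cm-1. The path has a single stage. What does that motion stretch? H1-O7 makes up 49% of the stretching of the three forming and breaking bonds in the imaginary mode, and H1-C1 makes up 51% of the stretching of the three forming and breaking bonds in the imaginary mode. S9-S3 makes up 0% of the stretching of the three forming and breaking bonds in the imaginary mode.

Now the lengths, beginning on the carbon side of the migrating hydrogen. The path starts from an H1-C1 distance of 1.10 Å at the reactant end of the path, and the saddle point has an H1-C1 distance of 1.36 Å at the transition state. The forecast of 1.38 Å for H1-C1 is 0.02 Å longer than the calculated value and counts as a hit. On the oxygen side, the new bond arrives at an H1-O7 distance of 0.98 Å at the product end of the path, and the saddle point has an H1-O7 distance of 1.24 Å at the transition state. The forecast of 1.25 Å for H1-O7 is 0.01 Å longer than the calculated value and counts as a hit. What of the sulfur-sulfur bond? The path starts from an S9-S3 distance of 2.24 Å at the reactant end of the path, and the saddle point has an S9-S3 distance of 2.55 Å at the transition state.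

Lengths alone do not say how far each bond has come. That takes bond orders and charges. Bond orders are Wiberg bond orders in the IAO basis and charges are IAO charges, at B3LYP-D3(BJ)/def2-SVP. Where does charge sit on the atoms that matter most? O7 carries -0.79 e on O7 at the reactant end of the path and then -0.65 e on O7 at the transition state. S3 carries 0.96 e on S3 at the reactant end of the path and then 0.72 e on S3 at the transition state. H1 carries 0.18 e on H1 at the reactant end of the path and then 0.25 e on H1 at the transition state.

And the bonds themselves? The saddle point has a bond order of 0.44 for H1-O7 and a bond order of 0.44 for H1-C1. The bond order of H1-C1 at the transition state, 0.44, and that of S9-S3, 0.45, are about the same. The two remaining bonds of the ring stand at a bond order of 1.31 for C1-S9 at the transition state and a bond order of 1.11 for S3-O7. Do the two bonds to the migrating hydrogen keep pace? H1-C1 and H1-O7 are about equally far along at the transition state, and along the path H1-C1 and H1-O7 change together. How far along is the whole? H1-O7 stands at 52% of its change in bond order at the transition state, H1-C1 stands at 54% of its change in bond order, and S9-S3 stands at 45% of its change in bond order. The three forming and breaking bonds have made 51% of their change in bond order on average, with a synchronicity of 0.95 at the transition state. The blind forecast that the transition state would be central holds: the saddle point is central.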